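`CC[C:5]([CH2:3][O:7][CH:9]=[CH2:2])=[CH2:6]`

Notes to self on the ring where everything happens: C2, C9, O7, C3, C5 and C6. In the reactant `CC[C:5]([CH2:3][O:7][CH:9]=[CH2:2])=[CH2:6]` these six atoms are a chain. C2 and C9 share a double bond, C9 is tied to O7, O7 to C3, C3 to C5, and C5 carries a double bond to C6 as well as the ethyl group. The two chain ends are C2 and C6.

Reading across to the product `CC[C:5](=[CH2:3])[CH2:6][CH2:2][CH:9]=[O:7]`: C2-C6 forms and O7-C3 breaks. C9-O7 rises to a double bond, which gives the aldehyde. C3-C5 rises to a double bond too. C2-C9 drops to a single bond, and C5-C6 drops to a single bond. One bond made, one bond broken, and the ethyl group stays on C5 as a spectator.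

At the saddle point the reacting atoms form a ring of six atoms, with a chair shape. The saddle point and the minima on both sides were optimised at B3LYP-D3(BJ)/def2-SVP; every other level here is a single point on those structures.

Convention for what comes next: the level is B3LYP-D3(BJ)/def2-SVP in the gas phase and the energies are given in electronic energy, unless something else is named; a barrier is counted from the reactant at its lowest located minimum.

Open questions. How high is the barrier at the geometry's own level? What does each of the other two levels do to it?

Shifts before absolute values. Same functional name, other basis set: going from B3LYP-D3(BJ)/def2-SVP to B3LYP/6-31G(d)//B3LYP-D3(BJ)/def2-SVP, in electronic energy in the gas phase, moves the barrier, counted from the reactant at its lowest located minimum, by 0.7 kcal/mol, which counts as about the same (this shift includes the effect of dropping the dispersion correction). Then the other functional name: going from B3LYP-D3(BJ)/def2-SVP to PBE0-D3(BJ)/def2-SVP//B3LYP-D3(BJ)/def2-SVP, in electronic energy in the gas phase, raises the barrier, counted from the reactant at its lowest located minimum, by 2.8 kcal/mol.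

Now the barriers themselves, same order of levels: keeping the structures of the saddle point and of the minima on both sides as B3LYP-D3(BJ)/def2-SVP gave them, the barrier in electronic energy above the reactant at its lowest located minimum in the gas phase is 29.2 kcal/mol at B3LYP-D3(BJ)/def2-SVP, 29.8 kcal/mol at B3LYP/6-31G(d) and 31.9 kcal/mol at PBE0-D3(BJ)/def2-SVP.

Reaction energies, kept apart from the barriers. For the geometry's own level the calculation gives a -15.8 kcal/mol reaction energy in electronic energy between the separate, relaxed molecules of the two sides at B3LYP-D3(BJ)/def2-SVP in the gas phase. The second level yields a -15.5 kcal/mol reaction energy in electronic energy between the separate, relaxed molecules of the two sides at B3LYP/6-31G(d)//B3LYP-D3(BJ)/def2-SVP in the gas phase. The third comes out with a -16.8 kcal/mol reaction energy in electronic energy between the separate, relaxed molecules of the two sides at PBE0-D3(BJ)/def2-SVP//B3LYP-D3(BJ)/def2-SVP in the gas phase.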